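`[BH3-:6][NH3+:3].CC(C)(C)C[CH:9]=[O:1]`

Boron B6 of the amine borane `[BH3-:6][NH3+:3]` carries three hydrogens, one of them named H6, and its neighbour N3 carries three of its own, one of them named H3; B6 bears the formal negative charge of the molecule and N3 the formal positive one. The partner, `CC(C)(C)C[CH:9]=[O:1]`, is an aldehyde: C9 holds one hydrogen and a double bond to O1, and its remaining bond runs to a methylene group, which in turn carries a tert-butyl group. With these labels, the step is drawn as `[BH3-:6][NH3+:3].CC(C)(C)C[CH:9]=[O:1]>>[BH2:6][NH2:3].CC(C)(C)C[CH2:9][OH:1]`.

As drawn, from left to right, this step is a transfer of two hydrogens from an amine borane to a carbonyl group.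

The two hydrogens come from neighbouring atoms of one molecule and end on neighbouring atoms of the other. H6 passes from boron to carbon: B6-H6 breaks and H6-C9 forms. H3 passes from nitrogen to oxygen: H3-N3 breaks and H3-O1 forms. In the same step, C9-O1 drops to a single bond. The hydrogens on B6 and N3 that carry no label stay in place, as does the hydrogen already on C9, and no bond of the methylene or tert-butyl group is among those that change. B6 and N3 remain joined, with a single line drawn between them on both sides of the arrow. New on the right are `[BH2:6][NH2:3]`, where B6 and N3 each bear two hydrogens and no formal charge, and the alcohol `CC(C)(C)C[CH2:9][OH:1]`, where C9 bears the former H6 and O1 bears the former H3.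

Electronic energies in the gas phase, barriers from the complex of the two partners; both levels on geometries from B3LYP-D3(BJ)/def2-SVP. Counted from the separated molecules this step's barrier at B3LYP-D3(BJ)/def2-SVP is negative, -1.8 kcal/mol: the two first bind to a complex 14.1 kcal/mol below them, and the saddle point still lies below where they started; so the barriers here count from that complex. Keep basis-set superposition in mind: with a double-zeta basis, partners that sit close use each other's basis functions, so the complex and the saddle point both come out a few kcal/mol too low relative to the separated molecules.

12.3 kcal/mol at B3LYP-D3(BJ)/def2-SVP, 15.5 kcal/mol at ωB97M-V/def2-TZVP: this step's barrier moves by +3.2 kcal/mol between the two. In its class, 155 steps computed alike, the same change comes to +3.4 kcal/mol in the median and to between +2.4 kcal/mol and +4.3 kcal/mol in eight of ten: this step lies inside that span. What to allow for on a next step of this class computed alike: 1.0 kcal/mol around the barrier at B3LYP-D3(BJ)/def2-SVP with the class's median added, as in eight of ten or more of these steps. On this step itself 12.3 kcal/mol with the median added gives 15.7 kcal/mol, 0.2 kcal/mol from the 15.5 kcal/mol at ωB97M-V/def2-TZVP: within that allowance; without the median added the miss is 3.2 kcal/mol; this step is one of the 155 steps counted.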